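The groups at the reacting atoms can be read straight from the reaction as drawn: `CC[C:5]#[N+:8][CH2-:3].CCC[C:1](C)=[CH2:2]>>CCC[C@:1]1(C)[CH2:3][N:8]=[C:5](CC)[CH2:2]1`.

The step drawn here, read from left to right, is a 1,3-dipolar cycloaddition of a nitrile ylide to an alkene.

What sits on the nitrile ylide? `CC[C:5]#[N+:8][CH2-:3]` has a chain of three reacting atoms: C3, N8 and C5. C3 is a methylene end with two hydrogens and the formal negative charge. N8 carries the formal positive charge and a triple bond to C5, and C5 bears an ethyl group.

What sits on the alkene? In `CCC[C:1](C)=[CH2:2]` the double bond joins C1 and C2. C2 is a terminal methylene with two hydrogens, while C1 bears a methyl group and a propyl group and has no hydrogen.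

Which bonds change? Two bonds form. C5-C2 joins the ylide to the methylene end of the alkene, and C3-C1 joins the methylene end of the ylide to the substituted alkene carbon. C2-C1 drops to a single bond.

What is new in the product? `CCC[C@:1]1(C)[CH2:3][N:8]=[C:5](CC)[CH2:2]1` holds a new five-membered ring of C1, C3, N8, C5 and C2. N8 now has a double bond to C5, and C1 is now a quaternary carbon.

On geometries from B3LYP-D3(BJ)/def2-SVP throughout: electronic energies in the gas phase, with barriers from the separated molecules.

-0.5 kcal/mol: by so much this step's barrier moves from M06-2X/def2-TZVP, 10.0 kcal/mol, to ωB97M-V/def2-TZVP, 9.5 kcal/mol. In its class the 250 steps computed alike have a median move of -0.2 kcal/mol; eight of ten moves range from -0.5 kcal/mol to +0.1 kcal/mol: this step lies at the lower edge of that span. Little comes from the class's median move, -0.2 kcal/mol, so look to the allowance; what carries over to a next step computed alike is the barrier at M06-2X/def2-TZVP plus the class's median, with an allowance of 0.3 kcal/mol, as an estimate of the barrier at ωB97M-V/def2-TZVP: in eight of ten cases or more a counted step stayed within the allowance. Left as they are, this step's two barriers are 0.5 kcal/mol apart; once the median is added the distance is 0.3 kcal/mol (the sum: 9.8 kcal/mol): within the allowance. This step is itself among the 250 steps counted.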